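In `[H]/N=[CH:4]\[N:6](C)[CH2:8][NH:7]O` the amidine carbon C4 carries an imine nitrogen with its hydrogen on one side and the tertiary nitrogen N6 on the other. N6 bears a methyl group and the methylene carbon C8, and C8 is bonded in turn to N7, a nitrogen that holds one hydrogen and a hydroxyl group. The chain from C4 through N6 and C8 to N7 thus links all four atoms that take part in the step. The products are `C[N:6]=[CH2:8]` and `[H]/N=[CH:4]\[NH:7]O`. Reading from one side to the other, N7-C4 forms, N6-C4 breaks and C8-N7 breaks, while C8-N6 rises to a double bond. The hydroxylamine nitrogen exchanges its methylene partner for the amidine carbon, and the methylamino unit leaves with C8 as an imine. At the saddle point the reacting atoms C4, N6, C8 and N7 form a ring of four atoms. The saddle point and the minima on both sides of it were optimised at B3LYP-D3(BJ)/def2-SVP; every other level enters as a single point on those structures.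

Two questions are open. How high is the barrier of this exchange across four atoms? And by how much does the number differ when the same structures are evaluated at another level? A convention comes before any energy: barriers are counted from the minimum at the reactant end of the path; unless something else is named they are given in electronic energy, in the gas phase, at B3LYP-D3(BJ)/def2-SVP.

The shifts are taken in the order of the level names, beginning with the level that carries the same basis set as the optimisation. For this step, in electronic energy in the gas phase, the change from B3LYP-D3(BJ)/def2-SVP to B3LYP/def2-SVP//B3LYP-D3(BJ)/def2-SVP moves the barrier, counted from the minimum at the reactant end of the path, by 0.8 kcal/mol, which counts as about the same. With the second level on the same structures, in electronic energy in the gas phase, the change from B3LYP-D3(BJ)/def2-SVP to M06-2X/def2-TZVP//B3LYP-D3(BJ)/def2-SVP moves the barrier, counted from the minimum at the reactant end of the path, by 0.7 kcal/mol, which counts as about the same. For the third level, in electronic energy in the gas phase, the change from B3LYP-D3(BJ)/def2-SVP to ωB97M-V/def2-TZVP//B3LYP-D3(BJ)/def2-SVP moves the barrier, counted from the minimum at the reactant end of the path, by 0.0 kcal/mol, which counts as about the same.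

The barriers themselves come next, in the same order. As computed, keeping the structures of the saddle point and of the minima on both sides as B3LYP-D3(BJ)/def2-SVP gave them, the barrier in electronic energy above the minimum at the reactant end of the path in the gas phase is 74.3 kcal/mol at B3LYP-D3(BJ)/def2-SVP, 75.1 kcal/mol at B3LYP/def2-SVP, 75.0 kcal/mol at M06-2X/def2-TZVP and 74.3 kcal/mol at ωB97M-V/def2-TZVP.

What remains is the energy between the two ends of the path, where the reactant chain stands against the pair of fragments. The optimisation level yields a 22.7 kcal/mol reaction energy in electronic energy between the minima at the two ends of the path at B3LYP-D3(BJ)/def2-SVP in the gas phase. The single point with the same basis set has a 21.1 kcal/mol reaction energy in electronic energy between the minima at the two ends of the path at B3LYP/def2-SVP//B3LYP-D3(BJ)/def2-SVP in the gas phase. The next level in the series returns a 21.8 kcal/mol reaction energy in electronic energy between the minima at the two ends of the path at M06-2X/def2-TZVP//B3LYP-D3(BJ)/def2-SVP in the gas phase. The series closes with a 21.3 kcal/mol reaction energy in electronic energy between the minima at the two ends of the path at ωB97M-V/def2-TZVP//B3LYP-D3(BJ)/def2-SVP in the gas phase.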